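In `C#[C:9][C:1](=O)C(C)(C)O.[CH2:4]=[CH2:7]>>C#[C:9][CH2:4][CH2:7][C:1](=O)C(C)(C)O` the bonds to be made are C7-C1 and C4-C9, and the bond to be broken is C1-C9. This step is classed by the bonds that change in it: two carbon-carbon bonds form, a carbon-carbon bond breaks and a carbon-carbon double bond becomes a single bond; the other members are steps that start from two molecules, taken from a public data set and computed anew, that share this pattern. The class takes in which changing bonds share an atom and leaves out all else in a structure; in size the members go up to 10 non-hydrogen atoms.

The ketone `C#[C:9][C:1](=O)C(C)(C)O` holds six carbon atoms and two oxygen atoms. Its carbonyl carbon is C1, which is bonded on one side to C9 and on the other to a carbon carrying two methyl groups and a hydroxyl group. C9 is the inner carbon of a terminal alkyne: it is triple-bonded to a carbon that bears one hydrogen, and its only neighbours are C1 and that carbon. The partner `[CH2:4]=[CH2:7]` is ethene, two methylene carbons, C4 and C7, joined by a double bond. C1 and C9, the ends of the bond that breaks, each receive one carbon of ethene. The double bond C7-C4 drops to a single bond. At the saddle point the reacting atoms C1, C9, C4 and C7 form a ring of four atoms. New in the product `C#[C:9][CH2:4][CH2:7][C:1](=O)C(C)(C)O` is a chain of two methylene groups between the carbonyl carbon and the alkyne: C1 now bears C7, its carbonyl oxygen and the carbon with the hydroxyl group, C9 now bears C4 and its triple bond, and C4 and C7 each bear two hydrogens and are singly bonded to one another.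

The two barriers are taken from the separated molecules; one level serves throughout, B3LYP-D3(BJ)/def2-SVP, for geometries and harmonic frequencies too; free energies are for ideal gases at 1 atm each, 298.15 K; in this class two molecules meet at the saddle point. A Gibbs free energy of activation adds to the electronic barrier the changes in zero-point energy, thermal enthalpy and, times minus the temperature, entropy. +12.6 kcal/mol: that is the correction of this step, whose barrier is 51.8 kcal/mol in electronic energy and 64.4 kcal/mol in free energy. Two molecules become one unit at the saddle point, so free motion turns into vibration: the entropy term alone comes to +12.8 kcal/mol. In the 186 steps counted for this class the median correction is +13.8 kcal/mol, four in five from +12.2 kcal/mol to +15.2 kcal/mol; this step's correction lies inside that range. An estimate for a further step of the class: its electronic barrier and 13.8 kcal/mol on top, give or take 1.6 kcal/mol; at least four counted steps in five bear that out. Here: 65.6 kcal/mol by the sum, 64.4 kcal/mol by the calculation: 1.2 kcal/mol apart, inside the margin.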